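`C[C@:4]1(C2CCC2)[CH:5]=[CH:2][CH2:8][S:6]1(=O)=O`

Bonds to track, made and broken: C4-S6, C8-S6, C4-C5, C2-C8 and C5-C2, on the atoms labelled in `C[C@:4]1(C2CCC2)[CH:5]=[CH:2][CH2:8][S:6]1(=O)=O>>C/[C:4](C1CCC1)=[CH:5]\[CH:2]=[CH2:8].O=[S:6]=O`. The step drawn here, read from left to right, is a cheletropic loss of sulfur dioxide from a 3-sulfolene to a diene.

Reactant first. It has a five-membered ring of four carbons and one sulfur, running C4, C5, C2, C8, S6 and back to C4. The ring holds one carbon-carbon double bond, C5-C2, and C5 and C2 each carry one hydrogen. S6 carries two doubly bonded oxygens, and its other two bonds go to the ring carbons on either side of it, C4 and C8. C8 is a plain methylene between C2 and S6. C4 is the substituted ring carbon: besides S6 and C5 it bears a methyl group and a cyclobutyl group, and it is drawn as a stereocentre. The cyclobutyl group is a four-membered all-carbon ring, joined to C4 through one of its carbons, and none of its bonds is among the ones that change.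

Now the changes. C4-S6 breaks and C8-S6 breaks, and S6 leaves with its two oxygens as sulfur dioxide. No pair of atoms that is unbonded in the reactant ends up bonded. Along the carbon chain, C4-C5 rises to a double bond, C2-C8 rises to a double bond, and C5-C2 drops to a single bond. New in the hydrocarbon product: the five-membered ring is gone, C8 is a terminal methylene, and C4 is no longer a stereocentre, bearing its methyl and cyclobutyl groups on a double bond drawn with defined geometry.

Counted from the reactant at its lowest located minimum: electronic energies, gas phase, geometries from B3LYP-D3(BJ)/def2-SVP throughout. Between M06-2X/def2-TZVP and ωB97M-V/def2-TZVP this step's barrier moves by +2.3 kcal/mol: from 33.0 kcal/mol to 35.3 kcal/mol. For that change the class's median is +2.1 kcal/mol over 477 steps computed alike; eight of ten lie between +1.7 kcal/mol and +2.7 kcal/mol; this step lies inside that span. Add the class's median to a barrier at M06-2X/def2-TZVP: in eight of ten or more of these steps the sum lay within 0.6 kcal/mol of the barrier at ωB97M-V/def2-TZVP; on a next step of the class allow for as much. This step's own sum, 35.1 kcal/mol, misses its barrier at ωB97M-V/def2-TZVP by 0.2 kcal/mol: within the allowance.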